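Two bonds have to form when `[CH:5]#[N+:4][NH-:9]` adds across `CCO[C:2]1=[CH:8]CCCC1`: one from C5 and one from N9, reaching C2, the ring carbon that bears the ethoxy group, and C8, its doubly bonded neighbour. As drawn, no bond breaks: C2-C8 drops to a single bond, and C5-N4, triple in the three-atom molecule, becomes double in either product. In that molecule N4 stands between C5 and N9, with the positive formal charge on N4 and the negative one on N9, which also holds a hydrogen. The fork lies in the pairing of these ends. On the ethoxy-bearing carbon at nitrogen path, C5-C8 and N9-C2 form, giving `CCO[C@@:2]12CCCC[C@@H:8]1[CH:5]=[N:4][NH:9]2`. On the ethoxy-bearing carbon at carbon path, C5-C2 and N9-C8 form, giving `CCO[C@@:2]12[CH:5]=[N:4][NH:9][C@@H:8]1CCCC2`. Each product holds a ring of five atoms, made of C5, N4, N9, C2 and C8, fused to the six-membered carbon ring. On both paths the reacting atoms also form a ring of five atoms at the transition state. What differs is which carbon meets which end. How far has each new bond come at the transition state? Which pairing has the smaller barrier, and what charge does N9 carry on the way there?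

The bond orders are of Wiberg's kind, in the IAO basis and the charges are IAO charges, at B3LYP-D3(BJ)/def2-SVP. Take the pairing of C5-C8 with N9-C2: C5-C8 stands at 35% of its change in bond order at the transition state of the ethoxy-bearing carbon at nitrogen path, and N9-C2 stands at 14% of its change in bond order. In the rival pairing, C5-C2 stands at 33% of its change in bond order at the transition state of the ethoxy-bearing carbon at carbon path, and N9-C8 stands at 25% of its change in bond order.

How high do these two transition states lie? Unless something else is named, barriers are counted from the separated molecules and given in electronic energy, in the gas phase, at ωB97M-V/def2-TZVP//B3LYP-D3(BJ)/def2-SVP. Going from the ethoxy-bearing carbon at carbon path to the ethoxy-bearing carbon at nitrogen path lowers the barrier in electronic energy above the separated molecules at ωB97M-V/def2-TZVP//B3LYP-D3(BJ)/def2-SVP in the gas phase by 2.4 kcal/mol, from 15.3 kcal/mol to 12.9 kcal/mol. The ethoxy-bearing carbon at nitrogen path is favoured over the ethoxy-bearing carbon at carbon path, of the paths computed. The barrier in electronic energy above the separated molecules at B3LYP-D3(BJ)/def2-SVP in the gas phase on the ethoxy-bearing carbon at carbon path, 11.0 kcal/mol, is higher than that on the ethoxy-bearing carbon at nitrogen path, 8.0 kcal/mol. The products of the two paths stand apart too: the reaction energy in electronic energy between the separate, relaxed molecules of the two sides at ωB97M-V/def2-TZVP//B3LYP-D3(BJ)/def2-SVP in the gas phase on the ethoxy-bearing carbon at carbon path, -62.7 kcal/mol, is higher than that on the ethoxy-bearing carbon at nitrogen path, -68.0 kcal/mol.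

Set against the whole path, the transition state is early in both paths. Within one path the new bonds can be set side by side: at the transition state of the ethoxy-bearing carbon at nitrogen path, C5-C8 is further along than N9-C2.

Now the charges at the transition states. At C5, the charge on C5 at the transition state of the ethoxy-bearing carbon at carbon path, -0.15 e, and that at the transition state of the ethoxy-bearing carbon at nitrogen path, -0.17 e, are about the same. The ring carbons show C8 with a charge of -0.23 e at the transition state of the ethoxy-bearing carbon at nitrogen path and C2 with a charge of 0.25 e. On the rival path they show C2 with a charge of 0.19 e at the transition state of the ethoxy-bearing carbon at carbon path and C8 with a charge of -0.18 e. At N9, the charge on N9 at the transition state of the ethoxy-bearing carbon at nitrogen path, -0.43 e, is more negative than that at the transition state of the ethoxy-bearing carbon at carbon path, -0.39 e. Does the barrier go along with this charge? In this pair the lower barrier in electronic energy above the separated molecules at ωB97M-V/def2-TZVP//B3LYP-D3(BJ)/def2-SVP in the gas phase goes with the more negative charge on N9 at the transition state.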